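The question: for the step `CC[C:9](=O)[O:5]/[C:8](C)=[N:7]/C(F)(F)F>>CC[C:9](=O)[N:7](C(F)(F)F)[C:8](C)=[O:5]`, how high is the barrier, and what does the transition state look like?

The forecaster could see the structures, the bonds that change, the level and the medium; it could see no number from the calculation. In the reactant, C9 carries an ethyl group and a carbonyl oxygen and is bonded to O5. O5 is bonded to C8, which carries a methyl group and is double-bonded to N7, and N7 carries the trifluoromethyl group. In the product, N7 is bonded to C9, to C8 and to the trifluoromethyl carbon, and O5 is a carbonyl oxygen on C8. N7-C9 forms and O5-C9 breaks, while C8-O5 rises to a double bond and C8-N7 drops to a single bond. The step drawn here, read from left to right, is a Mumm rearrangement.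

The forecaster pictured a cyclic transition state with C9 shared between O5 and N7. It reasoned that the trifluoromethyl group would pull electron density away strongly and make N7 a poor nucleophile. That should raise the barrier and keep the forming bond weak at the transition state. The forecaster judged the exchange of bonds to be favourable, and it reasoned that the electron-poor nitrogen would leave the product less stabilised than usual. From a step only modestly downhill, one would expect a central transition state. With such a reluctant nucleophile, the forming N7-C9 bond should be somewhat longer there than the breaking O5-C9 bond.

Take the geometry next. On the side of the breaking bond, the path opens with O5-C9 at 1.43 Å at the reactant end of the path and reaches O5-C9 at 1.87 Å at the transition state. The forecast of 1.80 Å for O5-C9 turned out 0.07 Å too short, which counts as a hit. On the side of the forming bond, the optimised saddle point has N7-C9 at 1.93 Å. The forecast of 1.95 Å for N7-C9 turned out 0.02 Å too long, which counts as a hit. The path closes with N7-C9 at 1.47 Å at the product end of the path.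

What does the transition state look like beyond these distances? Along the path the bonds change in one stage. Charges are IAO charges and bond orders are Wiberg bond orders in the IAO basis, at B3LYP-D3(BJ)/def2-SVP. The oxygen that C9 leaves goes from a charge of -0.32 e on O5 at the reactant end of the path to a charge of -0.42 e on O5 at the transition state. The transferred carbon goes from a charge of 0.54 e on C9 at the reactant end of the path to a charge of 0.51 e on C9 at the transition state. The saddle point carries a bond order of 0.38 for N7-C9 beside a bond order of 0.38 for O5-C9. Around C8, the same structure has a bond order of 1.43 for C8-O5 and a bond order of 1.40 for C8-N7. How far have the two bonds at C9 come? N7-C9 stands at 40% of its change in bond order, and O5-C9 stands at 56% of its change in bond order. On average the two forming and breaking bonds stand at 48% of their change in bond order. The blind forecast that the transition state would be central holds: the saddle point is central.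

That leaves the energies. Unless something else is named, barriers are counted from the minimum at the reactant end of the path and given in electronic energy, in the gas phase, at ωB97M-V/def2-TZVP//B3LYP-D3(BJ)/def2-SVP. Between the two ends, the step comes out with a reaction energy of -3.7 kcal/mol in electronic energy between the minima at the two ends of the path at ωB97M-V/def2-TZVP//B3LYP-D3(BJ)/def2-SVP in the gas phase. For the climb, the calculation gives a barrier that comes to 18.8 kcal/mol in electronic energy above the minimum at the reactant end of the path at ωB97M-V/def2-TZVP//B3LYP-D3(BJ)/def2-SVP in the gas phase. The blind forecast of 30.0 kcal/mol for the barrier in electronic energy above the minimum at the reactant end of the path at ωB97M-V/def2-TZVP//B3LYP-D3(BJ)/def2-SVP in the gas phase turned out 11.2 kcal/mol too high.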